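Bonds to account for, all by label, in `C[c:3]1[n:11][cH:7][cH:9][n:6][n:2]1.CC(=O)[C:4](C)=[CH2:8]>>CC(=O)[C@:4]1(C)[C@@:3]2(C)[N:11]=[CH:7][C@H:9]([N:6]=[N:2]2)[CH2:8]1`: C3-C4 and C9-C8 are the new ones, and everything else is a change of order between atoms already bonded.

The step drawn here, read from left to right, is a Diels-Alder reaction of an azine with an alkene.

Left-hand molecule: the azine, a six-membered ring running C3, N11, C7, C9, N6, N2 and back to C3. Three of the ring atoms are nitrogen. N2 and N6 are neighbours, and N11 stands alone between C3 and C7. C3 carries a methyl group and sits between N2 and N11. C7 and C9 are neighbours with one hydrogen each, and C9 is also bonded to N6. C3 and C9 stand opposite each other in the ring, with two atoms between them along either path.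

Right-hand molecule: the alkene, whose double bond is C4-C8. C8 is a bare methylene end. C4 carries a methyl group and an acetyl group, so a carbonyl carbon stands directly on C4.

Pairing, read off the labels: C3 goes to C4 and C9 goes to C8. The new C3-C4 bond joins two carbons that each carry a methyl group. The new C9-C8 bond joins a ring carbon with one hydrogen to the methylene end.

Now the order changes. On the alkene side, C4-C8 drops to a single bond. In the azine, C3-N2, N6-C9, C3-N11 and C7-C9 each drop to a single bond, while N2-N6 and N11-C7 each rise to a double bond. No bond breaks outright: every pair of atoms bonded in the reactants is still bonded in the product, and all three nitrogens stay on board.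

The product is a bridged bicycle with C3 and C9 as bridgeheads. Three two-atom bridges run between them: N2 and N6, joined by a double bond; N11 and C7, also joined by a double bond; and C4 and C8, joined by a single bond. C3 ends up with its methyl group, N2, N11 and C4. C9 has its hydrogen, C7, N6 and C8. C4 has its methyl group, its acetyl group, C3 and C8, and C8 keeps its two hydrogens.

Energies are electronic, at B3LYP-D3(BJ)/def2-SVP in the gas phase, counted from the complex of the two partners; how far a bond has come means the share made of its change in Wiberg bond order between the path's two ends.

The step has a barrier of 24.4 kcal/mol and a reaction energy of +2.0 kcal/mol.

The saddle point has C3-C4 at 2.41 Å (bond order 0.26) and C9-C8 at 1.92 Å (bond order 0.53).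

There the two forming bonds have come 43% of their way on the mean; in its class, 210 steps computed alike, the median is 42% and eight of ten lie between 39% and 44%: this step lies at the upper edge of that span.

These steps split at their median reaction energy, -7.0 kcal/mol: the more downhill half has its saddle points at a median of 41%, the other half at 43%: in this class the bonds have come less far at the saddle points of the more downhill steps; this step is of the less downhill half.

Beside two other classes computed alike, from the most downhill on, each with its median reaction energy and the median of how far the bonds have come at its saddle points: a 1,3-dipolar cycloaddition of an azomethine imine to an alkyne, 57 steps: -58.7 kcal/mol, 24%; a transfer of two hydrogens from formic acid to a carbonyl group, drawn as one step, 66 steps: -17.7 kcal/mol, 42%; this step's class, 210 steps: -7.0 kcal/mol, 42%. For steps of this kind the more reliable ωB97M-V/def2-TZVP puts the reaction energy about 6 kcal/mol lower than B3LYP-D3(BJ)/def2-SVP does, which would make it about -4 kcal/mol for this step. In electronic energy the step is therefore downhill, not uphill. At ωB97M-V/def2-TZVP the median reaction energy for this step's class would be about -13 kcal/mol in place of -7.0 kcal/mol.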